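How do I read the step `O=[C:8]([N:4]=[N+:3]=[N-:9])[C:2]1(C2OCCO2)CCCC1>>[N:9]#[N:3].O=[C:8]=[N:4][C:2]1(C2OCCO2)CCCC1`, and where do I begin?

Begin with the bonds: C2-N4 has to form, while C2-C8 and N4-N3 have to break. The step drawn here, read from left to right, is a Curtius rearrangement.

Now take the molecules one at a time, the left side and then the right. The single reactant, `[N-:9]=[N+:3]=[N:4][C:8](=O)[C:2]1(C2OCCO2)CCCC1`, is an acyl azide. Its carbonyl carbon C8 carries a double-bonded oxygen and two single bonds, one to C2 and one to N4. From N4 runs the azide chain: N4 is double-bonded to N3, and N3 is double-bonded to N9, with a formal positive charge on N3 and a formal negative charge on N9. C2 has four carbon neighbours: C8, two carbons of a cyclopentane ring to which it belongs, and the carbon of a dioxolane substituent. Count the rings on their own: the cyclopentane has five carbons, and the dioxolane has five members, two oxygens and three carbons.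

On the right stand two molecules, both drawn with zero formal charge. The smaller one, `[N:9]#[N:3]`, is dinitrogen, made of N9 and N3, and N3-N9 is a triple bond there. The other, `O=[C:8]=[N:4][C:2]1(C2OCCO2)CCCC1`, is an isocyanate, in which C2 carries N4 where it carried C8 on the left. C8-N4 rises to a double bond, and C8 now has two neighbours, its oxygen and N4, each joined to it by a double bond.

Each reaction energy is taken between the separate, relaxed molecules of the two sides; the energies are electronic, in the gas phase; one set of geometries, optimised at B3LYP-D3(BJ)/def2-SVP, serves both levels. This step's reaction energy is -47.4 kcal/mol at B3LYP-D3(BJ)/def2-SVP and -52.6 kcal/mol at B3LYP-D3(BJ)/def2-TZVP, a shift of -5.2 kcal/mol. For this class (224 counted steps), the shift has its median at -4.8 kcal/mol; -5.4 kcal/mol to -4.5 kcal/mol holds eight of ten; this step is among those counted and lies inside that span. For a further step in this class, the class's rule gives its reaction energy at B3LYP-D3(BJ)/def2-TZVP as the one at B3LYP-D3(BJ)/def2-SVP less 4.8 kcal/mol, allowing 0.6 kcal/mol, as far as that span reaches from the median; the margin tells how well the one level can stand in for the other in this class, not how accurate either is. On this step: -47.4 kcal/mol less 4.8 kcal/mol gives -52.2 kcal/mol, against -52.6 kcal/mol at B3LYP-D3(BJ)/def2-TZVP, a gap of 0.4 kcal/mol, inside the margin.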